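`[nH:9]1cc(-c2ccccc2)c(n2n[cH:5][c:8](-[c:6]3[cH:1]ccc4[c:4]3[cH:2]ccc4)[c:3]21)=O`

The part that moves is the bond C8-C6, which joins a carbon of the five-membered ring to a carbon of the naphthalene: `[nH:9]1cc(-c2ccccc2)c(n2n[cH:5][c:8](-[c:6]3[cH:1]ccc4[c:4]3[cH:2]ccc4)[c:3]21)=O`

What happens along this bond, and how does the path run? No bond forms or breaks: this is the passage of two joined aromatic rings through one plane. Now trace the atoms on either side with your finger. Next to the axis, C4 belongs to a fused ring, C1 bears a hydrogen, C3 belongs to a fused ring and C5 bears a hydrogen. The neural network potential OrbMol v2 yielded the coordinates and energies.

The forecaster, shown only the drawing and the motion, began with the contacts in the passing form: H9 pushed against H1 on one side of the bond, and H5 ran into the peri hydrogen H2 on the other, much as in the anti passage of a binaphthyl, which tends to be expensive. The five-membered ring then changed the picture, for its wider exterior angles splayed H5 and the fused ring away from the naphthalene. The forecaster also reasoned that the bond could stretch, the rings could bow, and the opposite placing of the contacts allowed a concerted shear. The barrier was therefore judged to lie well below that of a binaphthyl and well above that of a plain biaryl. For the start, H2 and H9 both demanded twist, while conjugation across the bond pulled only weakly toward flatness. The forecaster accordingly settled on rings far from coplanar yet short of perpendicular, with the polar H9 leaning a little toward the face of the naphthalene.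

Which atoms meet on the way through? At the saddle point C3 faces C1 and C5 faces C4. How do the ring planes stand along the path? The angle between the two ring planes reads 3° at the transition state, against about 55° in the first minimum and about 55° in the second minimum. The guess of 58° for the twist at the start was about 3° too wide. Which hydrogens meet in the passage? At the saddle point, where C3 meets C1, H9···H1 is down to 1.69 Å. Where C5 passes C4, H5···H2 closes to 1.77 Å at the saddle point. What of the bond itself? In the first minimum C8-C6 is 1.47 Å, at the saddle point 1.48 Å, in the second minimum 1.47 Å. And the angle at C8? The angle C3-C8-C6 reads 128° in the transition structure, against 126° in the first minimum and 126° in the second minimum.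

What does the passage cost you? Gas-phase electronic energy is meant, measured from the starting form, if nothing else is said. The path takes a climb of 10.6 kcal/mol in electronic energy to the saddle point, alongside a barrier of 11.6 kcal/mol in free energy at 298 K, low modes after Grimme. The path began from one initial conformer. How did the forecast of that barrier fare? The guess of 12.0 kcal/mol for the barrier in electronic energy came out 1.4 kcal/mol too high. The potential was trained to match ωB97M-V/def2-TZVPD. How do start and end compare? The end minus the start is 0.0 kcal/mol in electronic energy, too little to call one the lower, and in free energy at 298 K, the end minus the start is -0.1 kcal/mol. What stays outside this account? Only this passage was computed, not the one that brings C3 past C4.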